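`CC(C)[N-:8]/[N+:7](C)=[N:1]/C.C[CH:4]=[CH2:9]`

Exam question: trace the path on which the azimine and the alkene drawn below join into a ring, and place the transition state on it.

The ring of atoms in which the bonds change has five members: N1, N7 and N8 from the azimine, C9 and C4 from the alkene. The reaction as drawn is `CC(C)[N-:8]/[N+:7](C)=[N:1]/C.C[CH:4]=[CH2:9]>>CC(C)[N:8]1[N:7](C)[N:1](C)[CH2:9][C@H:4]1C`. The azimine `C/[N:1]=[N+:7](\C)[N-:8]C(C)C` is a chain of three nitrogens. N1 carries a methyl group and is drawn double-bonded to N7. N7 carries a second methyl group and the formal positive charge. N8 carries an isopropyl group and the formal negative charge. The alkene `[CH2:9]=[CH:4]C` has C4, bearing a methyl group, drawn double-bonded to the methylene end C9. In the drawn reactants, N1 and N8 each have their bonds to nitrogen and to their own substituent alone. Two bonds form: N1-C9 joins one end of the nitrogen chain to the methylene end, and N8-C4 joins the other end to the carbon with the methyl group. N1-N7 drops to a single bond, and C9-C4 drops to a single bond. The product `CC(C)[N:8]1[C@H:4](C)[CH2:9][N:1](C)[N:7]1C` is a ring of five atoms, with three nitrogens in a row and two carbons. The drawing gives C4 a defined configuration in that ring, and the ring carries no formal charge. The transition state on this path is exo.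

The step drawn here, read from left to right, is a 1,3-dipolar cycloaddition of an azimine to an alkene.

In what comes, energies are given in electronic energy at B3LYP-D3(BJ)/def2-SVP in the gas phase and a barrier is counted from the complex of the two partners, unless something else is named. Here by bond order is meant the Wiberg bond order in the IAO basis. The atoms to look at are the two pairs N1 and C9, N8 and C4. Once 1% of the stretch of the path in which the bonds change lies behind, the electronic energy at B3LYP-D3(BJ)/def2-SVP in the gas phase has come to 9.5 kcal/mol above the complex of the two partners; N1-C9 measures 2.59 Å (bond order 0.06), N8-C4 measures 2.82 Å (0.05).

Where does the transition state lie? The transition state is reached at 50% of the stretch of the path in which the bonds change. How high does it stand? The calculation finds a barrier of 23.5 kcal/mol in electronic energy above the complex of the two partners at B3LYP-D3(BJ)/def2-SVP in the gas phase. Beside it stands a barrier of 26.7 kcal/mol in electronic energy above the complex of the two partners at ωB97M-V/def2-TZVP//B3LYP-D3(BJ)/def2-SVP in the gas phase. How far have the bond changes come there? Judged by how far the bond changes have come at the transition state, 42% on average (under 40% early, over 60% late), the transition state is central; the per cent of the stretch says where it lies on the way, which is another measure. The path has a single stage.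

Past the transition state, the atoms to look at are again N1 and C9, N8 and C4. Once 75% of the stretch of the path in which the bonds change lies behind, the electronic energy at B3LYP-D3(BJ)/def2-SVP in the gas phase has come to 11.3 kcal/mol above the complex of the two partners; N1-C9 measures 1.69 Å (bond order 0.83), N8-C4 measures 2.00 Å (0.69). The point at 75% of that stretch is not the path's end: its energy stands 29.7 kcal/mol above the minimum at the product end of the path. The step has a reaction energy that comes to -18.4 kcal/mol in electronic energy between the minima at the two ends of the path at B3LYP-D3(BJ)/def2-SVP in the gas phase.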